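`CS[C:7](=[S:8])[O:9][CH2:4][CH2:3]C#N`

H3-S8 has to be made, and H3-C3 and C4-O9 have to be broken, in this drawing: `CS[C:7](=[S:8])[O:9][CH2:4][CH2:3]C#N>>CS[C:7]([SH:8])=[O:9].N#C[CH:3]=[CH2:4]`. The step drawn here, read from left to right, is a Chugaev elimination. The starting material, `CS[C:7](=[S:8])[O:9][CH2:4][CH2:3]C#N`, is a xanthate ester with a cyanoethyl group on oxygen. Its thiocarbonyl carbon, C7, carries a methylthio group, a double bond to S8 and a single bond to O9. O9 is tied to the methylene carbon C4, and C4 is joined to C3, which bears the cyano group, H3 and one further hydrogen. On the product side stand two separate molecules. One is `CS[C:7](=[O:9])[SH:8]`, with C7 still holding the methylthio group and with the former H3 now on S8. The other is acrylonitrile, `[CH2:4]=[CH:3]C#N`. H3 passes from C3 to S8. C4-O9 is lost. C3-C4 rises to a double bond, O9-C7 rises to a double bond, and C7-S8 drops to a single bond. All energies are electronic energies in the gas phase; one set of geometries, optimised at B3LYP-D3(BJ)/def2-SVP, serves both levels; each reaction energy is taken between the separate, relaxed molecules of the two sides. This step's reaction energy reads 8.4 kcal/mol at B3LYP/def2-SVP and 13.8 kcal/mol at B3LYP-D3(BJ)/def2-SVP: the reaction energy shifts by +5.4 kcal/mol. For this class (148 counted steps), the median shift is +7.6 kcal/mol, with eight of ten between +5.4 kcal/mol and +10.0 kcal/mol; this step is among those counted and lies at the lower end of that span. For a further step of this class, add 7.6 kcal/mol to its reaction energy at B3LYP/def2-SVP to estimate the one at B3LYP-D3(BJ)/def2-SVP, usually to within 2.4 kcal/mol, as far as that span reaches from the median; what the margin covers is the shift's spread among the counted steps, not the error of either level. Worked on this step, 8.4 kcal/mol plus 7.6 kcal/mol makes 16.0 kcal/mol; the calculation at B3LYP-D3(BJ)/def2-SVP has 13.8 kcal/mol, a gap of 2.2 kcal/mol, inside the margin.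

How often such an estimate holds was counted on some computed cases of the class; for further cases it may hold less often.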